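We begin with what the drawing gives us. The azide `COC[N:3]=[N+:1]=[N-:9]` carries a methoxymethyl group on N3, N1 stands in the middle of the chain, and N9 at the other end has no substituent. The alkene `CCO[CH:6]=[C:2](C)C` has an ethoxy group and a hydrogen on C6, while C2 bears two methyl groups.

Two new bonds must form, one at each end of the azide, and the ends can pair up in two ways. The first way goes by the name methyl-bearing carbon at terminal nitrogen path: `COC[N:3]=[N+:1]=[N-:9].CCO[CH:6]=[C:2](C)C>>CCO[C@H:6]1[N:3](COC)[N:1]=[N:9][C:2]1(C)C`. Here N3-C6 forms and N9-C2 forms, and the ethoxy carbon ends up bonded to the substituted nitrogen. The second way goes by the name methyl-bearing carbon at substituted nitrogen path: `COC[N:3]=[N+:1]=[N-:9].CCO[CH:6]=[C:2](C)C>>CCO[C@@H:6]1[N:9]=[N:1][N:3](COC)[C:2]1(C)C`. Here N3-C2 forms and N9-C6 forms, and the carbon with the two methyl groups ends up bonded to the substituted nitrogen. Either way C6-C2 drops to a single bond, and so does N1-N3. On both paths the reacting atoms form a ring of five atoms at the transition state.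

What would one expect from these structures alone? The forecaster reasoned that the ethoxy group would push electron density onto C2. It reasoned that N9 would be the electrophilic end of the azide. The forecaster thought that C2 would pair naturally with N9 as the nucleophilic end of the alkene. It argued that C2 with its two methyl groups would also approach an unencumbered nitrogen in that pairing. The forecaster judged that the other pairing would set C2 against N3 and that both effects would raise its barrier. The forecaster expected that the two effects would add up to a gap between the paths, with the methyl-bearing carbon at terminal nitrogen path below the other.

For the energies, unless something else is named, an energy here is an electronic energy at ωB97M-V/def2-TZVP on geometries from B3LYP-D3(BJ)/def2-SVP in the gas phase and a barrier is counted from the separated molecules. The blind forecast that the methyl-bearing carbon at terminal nitrogen path would have the lower barrier holds: the barrier in electronic energy above the separated molecules at ωB97M-V/def2-TZVP//B3LYP-D3(BJ)/def2-SVP in the gas phase on the methyl-bearing carbon at substituted nitrogen path, 22.1 kcal/mol, is higher than that on the methyl-bearing carbon at terminal nitrogen path, 19.2 kcal/mol. On the size of the gap, the blind forecast of 4.0 kcal/mol for the gap by which the methyl-bearing carbon at terminal nitrogen path would lie below the other, both barriers taken in electronic energy above the separated molecules at ωB97M-V/def2-TZVP//B3LYP-D3(BJ)/def2-SVP in the gas phase, came out 1.1 kcal/mol too large, which counts as a hit. In the calculation, the barrier in electronic energy above the separated molecules at ωB97M-V/def2-TZVP//B3LYP-D3(BJ)/def2-SVP in the gas phase of the methyl-bearing carbon at substituted nitrogen path lies 2.9 kcal/mol above that of the methyl-bearing carbon at terminal nitrogen path, and the methyl-bearing carbon at terminal nitrogen path is favoured over the methyl-bearing carbon at substituted nitrogen path, of the paths computed.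

A second pair of barriers sits beside these: the barrier in electronic energy above the separated molecules at B3LYP-D3(BJ)/def2-SVP in the gas phase on the methyl-bearing carbon at substituted nitrogen path, 15.0 kcal/mol, is higher than that on the methyl-bearing carbon at terminal nitrogen path, 12.4 kcal/mol. The two products are `CCO[C@H]1N(COC)N=NC1(C)C` and `CCO[C@@H]1N=NN(COC)C1(C)C`, in the order of our paths. The reaction energy in electronic energy between the separate, relaxed molecules of the two sides at ωB97M-V/def2-TZVP//B3LYP-D3(BJ)/def2-SVP in the gas phase on the methyl-bearing carbon at substituted nitrogen path, -32.8 kcal/mol, is higher than that on the methyl-bearing carbon at terminal nitrogen path, -36.7 kcal/mol.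

Now let us turn to the transition states themselves. For what comes next, by bond order is meant the Wiberg bond order in the IAO basis, by charge the IAO charge, at B3LYP-D3(BJ)/def2-SVP. As to their position on the paths, the transition state is early in both paths. How far have the forming bonds come? The mean share of their change in bond order that the two forming bonds have made at the transition state of the methyl-bearing carbon at terminal nitrogen path, 35%, and that at the transition state of the methyl-bearing carbon at substituted nitrogen path, 35%, are about the same. How evenly do the two of them move? The synchronicity at the transition state of the methyl-bearing carbon at substituted nitrogen path, 0.92, is larger than that at the transition state of the methyl-bearing carbon at terminal nitrogen path, 0.75. Looking at the bonds one by one, at the transition state of the methyl-bearing carbon at terminal nitrogen path, N3-C6 is less advanced than N9-C2.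

We still have the charges to put on the board. The alkene carbons carry 0.10 e on C6 at the transition state of the methyl-bearing carbon at terminal nitrogen path and 0.01 e on C2. On the second path we write down 0.05 e on C2 at the transition state of the methyl-bearing carbon at substituted nitrogen path and 0.05 e on C6. Moving to the azide, the charge on N9 at the transition state of the methyl-bearing carbon at substituted nitrogen path, -0.22 e, is more negative than that at the transition state of the methyl-bearing carbon at terminal nitrogen path, -0.19 e. At its other end, the charge on N3 at the transition state of the methyl-bearing carbon at terminal nitrogen path, -0.30 e, is more negative than that at the transition state of the methyl-bearing carbon at substituted nitrogen path, -0.25 e.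

Does the charge on N3 at the transition state go along with the barrier here?

In this pair the lower barrier in electronic energy above the separated molecules at ωB97M-V/def2-TZVP//B3LYP-D3(BJ)/def2-SVP in the gas phase goes with the more negative charge on N3 at the transition state.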